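`[CH2:8]=[NH+:6][CH2-:7].CC(C)(C)[CH:9]=[CH2:5]>>CC(C)(C)[C@@H:9]1[CH2:7][NH:6][CH2:8][CH2:5]1`

`[CH2:8]=[NH+:6][CH2-:7].CC(=O)O[CH:9]=[CH2:5]>>CC(=O)O[C@H:9]1[CH2:7][NH:6][CH2:8][CH2:5]1`

The pair shown is made of two reactions of a single class: from left to right as drawn, a 1,3-dipolar cycloaddition of an azomethine ylide to an alkene each time.

Both members have the same azomethine ylide on the left-hand side: a chain of three atoms in which the methylene carbon C8 is double-bonded to the positively charged N6, and N6 is single-bonded to the negatively charged C7. Its partner on that side is a terminal alkene with its double bond between C5, a methylene end, and C9. The right-hand side of each member is one neutral molecule, with a saturated ring of five atoms running C9, C7, N6, C8, C5. The bonds C8-C5 and C7-C9 are new on that side; C8-N6 drops to a single bond, and so does C5-C9. The formal charges on N6 and C7 are gone. The changed group stands on C9: a tert-butyl group in the tert-butyl member, an acetoxy group, bound through oxygen, in the acetoxy member. On each side it sits directly on this atom whose bonds change, an alkene carbon at the left and a ring carbon bonded to C7 and C5 at the right.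

A difference of 1.0 kcal/mol or less is too close to call; above that, the lower reaction energy is the more negative or less positive one; in the solvent model no structure is relaxed again: reactants and products stand as optimised in the gas phase; either member's reaction energy is a difference between the separate, relaxed molecules of the two sides: right-hand side less left-hand side; the four reaction energies are electronic energies, computed at B3LYP-D3(BJ)/def2-SVP. In the gas phase the tert-butyl member shows a reaction energy of -65.5 kcal/mol, the acetoxy member one of -67.7 kcal/mol; the two differ by 2.2 kcal/mol, with the acetoxy member the lower. For the reaction energy in a conductor-like polarizable continuum model of toluene the calculation returns -63.8 kcal/mol for the tert-butyl member and -66.6 kcal/mol for the acetoxy member; the difference comes to 2.8 kcal/mol, and the lower value belongs to the acetoxy member. On paper, the acetoxy member's reaction forwards and the tert-butyl member's backwards add up to an exchange, whose energy is the acetoxy member's reaction energy less the tert-butyl member's. The shifts from the gas phase to the conductor-like model of toluene are +1.7 kcal/mol (the tert-butyl member) and +1.1 kcal/mol (the acetoxy member); that takes the difference from -2.2 kcal/mol to -2.8 kcal/mol: a change of 0.6 kcal/mol. From 354 reactions of this class 381 pairs were formed and counted: 0.3 kcal/mol is the median size of a difference's change, 2.3 kcal/mol that of a reaction energy's shift; in eight pairs out of ten the change is 0.5 kcal/mol or less; a lower member is named in the gas phase in 298 pairs; in the conductor-like model of toluene that member stays lower in 288, gives way in none, and the call is too close in 10; this pair is part of that count. For a pair of the class that was not counted, the difference in the gas phase serves as the estimate in the conductor-like model of toluene, to within 0.5 kcal/mol eight times out of ten; of the 298 ranked pairs the ranking survives in 288; for a single reaction energy the median shift is 2.3 kcal/mol, two times the difference's 0.3 kcal/mol or more; agreement between the two settings is counted; the accuracy of the continuum model is a separate matter. The rule, applied to this pair, misses by 0.6 kcal/mol, outside the 0.5 kcal/mol allowed; in the gas phase as in the conductor-like model of toluene, the lower reaction energy belongs to the acetoxy member.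

How often such an estimate holds was counted on some computed cases of the class; for further cases it may hold less often.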